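One molecule, one step, so I start at the reactant end of the path and read the structure. The step as drawn is `C[C:6]1=[CH:5][C@@H:7]2[C:3](=O)[O:10][C@H:11]1[C:8](Br)=[CH:1]2>>C[c:6]1[cH:5][cH:7][cH:1][c:8](Br)[cH:11]1.O=[C:3]=[O:10]`. As drawn, from left to right, this step is a retro-Diels-Alder loss of carbon dioxide from the bicyclic adduct of a 2-pyrone and an alkyne.

I take the reactant apart atom by atom. Its skeleton is a bicycle with two bridgeheads, C7 and C11. Each bridgehead carries one hydrogen. Three bridges of two atoms join them. One bridge is C5 and C6, linked by a double bond, with a methyl group on C6. Another is C1 and C8, also linked by a double bond, with bromine on C8. The third is the cyclic ester: the carbonyl carbon C3 sits on C7, and the ring oxygen O10 sits on C11. The two bridgeheads and the four carbons of the two unsaturated bridges make a six-membered ring.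

Now the drawn changes. Two bonds break, C7-C3 and C11-O10. That releases C3 and O10, with the carbonyl oxygen, as carbon dioxide, and O10-C3 rises to a double bond. The six-membered ring stays and becomes the benzene ring of the other product, with the methyl group on C6 and bromine on C8.

I fix my terms next. Here, barriers are counted from the minimum at the reactant end of the path; unless something else is named they are given in electronic energy, in the gas phase, at B3LYP-D3(BJ)/def2-SVP. Also, by bond order is meant the Wiberg bond order in the IAO basis, by charge the IAO charge.

Where does the transition state lie? The transition state lies at 36% of the stretch of the path in which the bonds change. Judged by how far the bond changes have come, the transition state is early.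

I look at C7 and C3 at that point, then at C11 and O10. 36% into the stretch of the path in which the bonds change, the electronic energy at B3LYP-D3(BJ)/def2-SVP in the gas phase stands at 16.3 kcal/mol above the minimum at the reactant end of the path; C7-C3 is 1.76 Å long (bond order 0.64), C11-O10 is 1.92 Å long (0.45).

How high is the climb? It comes out as a barrier of 16.3 kcal/mol in electronic energy above the minimum at the reactant end of the path at B3LYP-D3(BJ)/def2-SVP in the gas phase. Beside it stands a barrier of 20.9 kcal/mol in electronic energy above the minimum at the reactant end of the path at ωB97M-V/def2-TZVP//B3LYP-D3(BJ)/def2-SVP in the gas phase.

I note the shape of the path too. Along the path the bonds change in one stage.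

Now I go on to the far side of the saddle. The atoms to watch are still C3 and O10, on their bridgeheads C7 and C11. 97% into the stretch of the path in which the bonds change, the electronic energy at B3LYP-D3(BJ)/def2-SVP in the gas phase stands at 23.7 kcal/mol below the minimum at the reactant end of the path; C7-C3 is 2.36 Å long (bond order 0.08), C11-O10 is 2.37 Å long (0.02). At 97% of that stretch the path is not yet at its end: the energy there lies 28.6 kcal/mol above the minimum at the product end of the path. The calculation finds a reaction energy in electronic energy between the minima at the two ends of the path at B3LYP-D3(BJ)/def2-SVP in the gas phase that comes to -52.3 kcal/mol.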